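The azide `Clc1ccc([N:2]=[N+:5]=[N-:1])cc1` carries a chlorophenyl ring on N2, with the chlorine para to that nitrogen. N1 is the bare terminal nitrogen, and N5 stands between the two. As drawn, N5 bears the formal positive charge and N1 the formal negative charge. Propene `C[CH:7]=[CH2:3]` offers two alkene carbons: C7 bears the methyl group, and C3 is a methylene end. Each end of the azide can bond to either alkene carbon, and the reacting atoms form a ring of five atoms at the transition state in both pairings.

The fork lies in that pairing. On the path named substituted carbon at terminal nitrogen, `Clc1ccc([N:2]=[N+:5]=[N-:1])cc1.C[CH:7]=[CH2:3]>>C[C@@H:7]1[N:1]=[N:5][N:2](c2ccc(Cl)cc2)[CH2:3]1`, N2-C3 forms and N1-C7 forms. On the path named substituted carbon at substituted nitrogen, `Clc1ccc([N:2]=[N+:5]=[N-:1])cc1.C[CH:7]=[CH2:3]>>C[C@H:7]1[N:2](c2ccc(Cl)cc2)[N:5]=[N:1][CH2:3]1`, N2-C7 forms and N1-C3 forms. In both, C3-C7 drops to a single bond and N2-N5 drops to a single bond. In `C[C@H:7]1[CH2:3][N:2](c2ccc(Cl)cc2)[N:5]=[N:1]1` the methyl-bearing C7 is bonded to N1, whereas in `C[C@@H:7]1[CH2:3][N:1]=[N:5][N:2]1c1ccc(Cl)cc1` it is bonded to N2.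

The forecaster reasoned that the occupied orbital of propene would interact with the empty orbital of the azide. The methyl group should push the largest occupied lobe onto C3. The largest empty lobe of the azide should sit on N1. Matching large lobe to large lobe would put N1 onto C3 and force C7 onto N2. The forecaster judged that a methyl group would polarise the alkene only weakly. The forecaster argued that a methyl group beside the aryl-bearing nitrogen would eat into the orbital preference. The forecaster expected that the substituted carbon at substituted nitrogen path would have the lower barrier. The forecaster guessed a figure for that gap.

The setting, unless another is named: electronic energy, ωB97M-V/def2-TZVP//B3LYP-D3(BJ)/def2-SVP, the gas phase, with a barrier measured from the separated molecules. Concerning the two barriers, the blind forecast that the substituted carbon at substituted nitrogen path would have the lower barrier holds: the barrier in electronic energy above the separated molecules at ωB97M-V/def2-TZVP//B3LYP-D3(BJ)/def2-SVP in the gas phase on the substituted carbon at terminal nitrogen path, 20.0 kcal/mol, is higher than that on the substituted carbon at substituted nitrogen path, 18.9 kcal/mol. The blind forecast of 1.5 kcal/mol for the gap by which the substituted carbon at substituted nitrogen path would lie below the other, both barriers taken in electronic energy above the separated molecules at ωB97M-V/def2-TZVP//B3LYP-D3(BJ)/def2-SVP in the gas phase, came out 0.4 kcal/mol too large, which counts as a hit.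

The geometry of each saddle point comes next. Bond orders are Wiberg bond orders in the IAO basis, at B3LYP-D3(BJ)/def2-SVP. The optimised structure shows lengths of 2.17 Å for N2-C3 and 2.12 Å for N1-C7 at the transition state of the substituted carbon at terminal nitrogen path, with a synchronicity of 0.93 at the transition state of the substituted carbon at terminal nitrogen path. In bond order, the two forming bonds have made 35% of their change in bond order on average at the transition state of the substituted carbon at terminal nitrogen path. The rival saddle point shows lengths of 2.22 Å for N2-C7 and 2.09 Å for N1-C3 at the transition state of the substituted carbon at substituted nitrogen path, with a synchronicity of 0.87 at the transition state of the substituted carbon at substituted nitrogen path. In bond order, the two forming bonds have made 35% of their change in bond order on average at the transition state of the substituted carbon at substituted nitrogen path.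

The substituted carbon at substituted nitrogen path is favoured over the substituted carbon at terminal nitrogen path, of the paths computed. In numbers, the barrier in electronic energy above the separated molecules at ωB97M-V/def2-TZVP//B3LYP-D3(BJ)/def2-SVP in the gas phase of the substituted carbon at substituted nitrogen path lies 1.1 kcal/mol below that of the substituted carbon at terminal nitrogen path.

How far have the forming bonds come at the two saddle points? The mean share of their change in bond order that the two forming bonds have made at the transition state of the substituted carbon at terminal nitrogen path, 35%, and that at the transition state of the substituted carbon at substituted nitrogen path, 35%, are about the same, and the transition state is early in both paths. How evenly do the two forming bonds share that progress? The synchronicity at the transition state of the substituted carbon at terminal nitrogen path, 0.93, is larger than that at the transition state of the substituted carbon at substituted nitrogen path, 0.87. And what of the two products? The reaction energy in electronic energy between the separate, relaxed molecules of the two sides at ωB97M-V/def2-TZVP//B3LYP-D3(BJ)/def2-SVP in the gas phase on the substituted carbon at terminal nitrogen path, -31.7 kcal/mol, and that on the substituted carbon at substituted nitrogen path, -31.3 kcal/mol, are about the same. A second pair of barriers comes from the method that supplied the geometries. The barrier in electronic energy above the separated molecules at B3LYP-D3(BJ)/def2-SVP in the gas phase on the substituted carbon at terminal nitrogen path, 13.8 kcal/mol, is higher than that on the substituted carbon at substituted nitrogen path, 12.6 kcal/mol.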